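`C[Si](C)(C)O[C:1](/[CH:6]=[CH:8]\[CH:4]=[CH2:5])=[CH2:3]>>C[Si](C)(C)O[C:1]1=[CH:6][CH:8]=[CH:4][CH2:5][CH2:3]1`

`FC(F)(F)[C:1](/[CH:6]=[CH:8]\[CH:4]=[CH2:5])=[CH2:3]>>FC(F)(F)[C:1]1=[CH:6][CH:8]=[CH:4][CH2:5][CH2:3]1`

One class holds both reactions shown: taken from left to right as drawn, either one is a 6 pi electrocyclic ring closure.

In both the trimethylsiloxy member and the trifluoromethyl member, the left-hand side is an open chain of six carbon atoms, running C3, C1, C6, C8, C4, C5, with double bonds at C1-C3, C8-C6 and C5-C4. The right-hand side of each is a six-membered carbon ring. The ring closes through a new bond between the two chain ends: C5-C3 forms. No connection drawn on the left-hand side is gone on the right-hand side; what is gone is double-bond character. C1-C3 drops to a single bond, as do C5-C4 and C8-C6, while C6-C1 rises to a double bond, as does C4-C8. The one group changed from one member to the other is the substituent on C1: a trimethylsiloxy group, attached through its oxygen atom, in the trimethylsiloxy member, and a trifluoromethyl group, attached through its carbon atom, in the trifluoromethyl member. On the left-hand side C1 carries this group as the inner atom of the C1-C3 double bond, next to the chain end C3. On the right-hand side C1 carries it as a ring atom of the C6-C1 double bond, next to C3, which holds the new bond.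

The level B3LYP-D3(BJ)/def2-SVP and the gas phase are common to the four reaction energies; for both members the reaction energy is taken between the reactant and the product, each at its lowest located minimum, right-hand side less left-hand side; which member has the lower, that is the more negative, reaction energy is said only for differences above 1.0 kcal/mol; neither kind of energy has structures of its own: structures and harmonic frequencies are those of B3LYP-D3(BJ)/def2-SVP; free energy is meant at 298.15 K, with each molecule as an ideal gas at 1 atm. In electronic energy the trimethylsiloxy member shows a reaction energy of -18.5 kcal/mol, the trifluoromethyl member one of -23.1 kcal/mol: a difference of 4.6 kcal/mol, and the trifluoromethyl member lies lower. For the reaction energy in free energy the calculation returns -16.3 kcal/mol for the trimethylsiloxy member and -20.2 kcal/mol for the trifluoromethyl member: the trifluoromethyl member is lower in reaction energy by 3.9 kcal/mol. Subtracting the trimethylsiloxy member's reaction energy from the trifluoromethyl member's gives the energy of a formal exchange: the trifluoromethyl member's reaction forwards, the trimethylsiloxy member's backwards. As the kind of energy changes, the trimethylsiloxy member's reaction energy shifts by +2.2 kcal/mol, the trifluoromethyl member's by +2.9 kcal/mol; the difference between the two changes by 0.7 kcal/mol, from -4.6 kcal/mol to -3.9 kcal/mol. Within the class (146 counted pairs from 97 reactions), signs aside, the median is 3.2 kcal/mol for a reaction energy's shift and 0.2 kcal/mol for a difference's change, and 0.7 kcal/mol bounds the change in eight pairs out of ten; of 101 pairs with a lower member in electronic energy, that member is still the lower in free energy in 84, the other one in none, and the call is too close in 17; this pair is one of the pairs counted for the class. In the case of one more pair from this class, carry the difference in electronic energy over unchanged; eight times out of ten the difference in free energy lies within 0.7 kcal/mol of that; the ranking is kept in 84 of 101 ranked pairs; a difference changes by 0.2 kcal/mol in the median, a reaction energy on its own shifts by 3.2 kcal/mol: at least twice as much; agreement between the two settings is counted; the accuracy of the harmonic treatment is a separate matter. For this pair the rule is off by 0.7 kcal/mol, a miss within the 0.7 kcal/mol that covers eight pairs in ten; the trifluoromethyl member stays the lower member, in electronic energy and in free energy.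

How often such an estimate holds was counted on some computed cases of the class; for further cases it may hold less often.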